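`C/[N:1]=[CH:3]/O.C=[CH:4][O:6]C`

Which bonds have to be made and broken among N1, C3, C4 and O6 is read from the labelled reaction `C/[N:1]=[CH:3]/O.C=[CH:4][O:6]C>>C=[CH:4][N:1](C)[C@H:3](O)[O:6]C`. This step is classed by the bonds that change in it: a carbon-nitrogen bond forms, a carbon-oxygen bond forms, a carbon-oxygen bond breaks and a carbon-nitrogen double bond becomes a single bond; the other members are steps that start from two molecules, taken from a public data set and computed anew, that share this pattern. The sorting looks at the changing bonds and at which of them share an atom, at nothing beyond in the molecules; the members hold up to 10 non-hydrogen atoms. One reactant, `C/[N:1]=[CH:3]/O`, has a double bond between N1 and C3; N1 also carries a methyl group, and C3 carries a hydroxyl group and one hydrogen. The other reactant, `C=[CH:4][O:6]C`, is methyl vinyl ether: C4 has a double bond to a terminal methylene carbon, carries one hydrogen and has a single bond to O6, which carries the methyl group. Neither molecule has a formal charge as drawn. Two bonds form and one breaks. C4-N1 forms, joining the vinyl carbon to the nitrogen. O6-C3 forms, joining the methoxy oxygen to the carbon that bears the hydroxyl group. C4-O6 breaks, parting that oxygen from the vinyl carbon, and C3-N1 drops to a single bond. At the saddle point, N1, C3, O6 and C4 form a ring of four atoms. In the product, `C=[CH:4][N:1](C)[C@H:3](O)[O:6]C`, N1 bears the vinyl group, the methyl group and C3, and C3 is a stereocentre with four different substituents: hydrogen, hydroxyl, methoxy and N1. Both barriers are electronic energies in the gas phase, counted from the separated molecules, on geometries from B3LYP-D3(BJ)/def2-SVP. The barrier of this step: 68.9 kcal/mol at B3LYP/def2-SVP; 63.5 kcal/mol at B3LYP-D3(BJ)/def2-SVP; the move, -5.4 kcal/mol. The class's own record, 70 steps computed alike: a median move of -5.7 kcal/mol, eight of ten from -7.2 kcal/mol to -4.4 kcal/mol: this step lies inside that span. An estimate for a next step of the class computed alike: its barrier at B3LYP/def2-SVP and the class's median on top, 1.5 kcal/mol either way, for the barrier at B3LYP-D3(BJ)/def2-SVP; eight of ten or more of the counted steps bear that out. This step's own barriers, 68.9 kcal/mol at B3LYP/def2-SVP and 63.5 kcal/mol at B3LYP-D3(BJ)/def2-SVP, differ by 5.4 kcal/mol; once the median is added the distance is 0.3 kcal/mol (the sum: 63.2 kcal/mol): within the allowance. This step belongs to the 70 steps counted.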